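What has to be known first is simply what reacts: `C1C[N:9](CCCc2ccccc2)CCCN1c1cnc(cc1)Br.[CH3:5][Br:6]>>Brc1ccc(N2CCC[N@+:9](CCCc3ccccc3)([CH3:5])CC2)cn1.[Br-:6]`. What happens here is a halide displacement at carbon by a tertiary amine.

The forecaster reasoned that N9 would attack C5 from the back and that two neutral partners would become an ion pair. How costly should that be? The forecaster argued that nothing would stabilise the developing charge separation, so the barrier should matter even with bromide as a good leaving group. And how willing should the attacking nitrogen be? The forecaster judged N9 a fairly basic amine because its lone pair should stay out of conjugation with the ring. The aryl-bearing end might disperse some positive charge, and that should lower the barrier slightly. Contacts between the weakly bound partners might be partly lost at the transition state, and that would raise the barrier somewhat. The forecaster concluded with a single value for the barrier.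

What should the saddle point look like? The forecaster reasoned that charge would have to build up substantially before the energy turned over. One would then expect a stretched bond to bromine and a fairly short bond to nitrogen. The forecaster guessed a length for each of the two bonds.

Now the calculation. A neural network potential named OrbMol v2 produced both energies and geometries. The scale is gas-phase electronic energy, from the complex of both partners, unless noted.

How high is the climb? The computation finds a barrier of 31.0 kcal/mol. The blind guess of 20.0 kcal/mol for the barrier lies 11.0 kcal/mol under the calculated value. The path began from one initial conformer.

How far have the two bonds changed at the saddle point? That question needs a scale of its own. GFN2-xTB supplied both the charges and the Wiberg bond orders. The saddle point has a bond order of 0.39 for N9-C5 at the saddle point beside a bond order of 0.55 for C5-Br6.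

What does each bond look like away from the saddle point? In the reactant the structure carries C5-Br6 at 1.94 Å at the path's start, and in the product it carries N9-C5 of length 1.50 Å at the end of the path.

What remains is the pair of distances at the saddle point itself. For the bond to bromine, the computed structure has C5-Br6 at 2.48 Å at the saddle point. The forecast of 2.50 Å for C5-Br6 is 0.02 Å longer than the calculated value. For the bond to nitrogen, the same structure shows an N9-C5 separation of 1.95 Å at the saddle point. The guess of 2.10 Å for N9-C5 is 0.15 Å longer than the calculated value. The potential was trained to match ωB97M-V in def2-TZVPD.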